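`CC(=O)[N-:6][N+:4](C)=[CH2:8].CC(=O)O[CH:9]=[CH2:1]`

Two bonds have to be made in this step, C8-C9 and N6-C1, and both join the two partners. C8-N4 drops to a single bond, and C9-C1 drops to a single bond. The labelled reaction is `CC(=O)[N-:6][N+:4](C)=[CH2:8].CC(=O)O[CH:9]=[CH2:1]>>CC(=O)O[C@@H:9]1[CH2:8][N:4](C)[N:6](C(C)=O)[CH2:1]1`. On the left stands `CC(=O)[N-:6][N+:4](C)=[CH2:8]`, in which N4 carries a formal positive charge, a methyl group and the double bond to the methylene carbon C8, while N6 carries a formal negative charge and an acetyl group. Its partner is `CC(=O)O[CH:9]=[CH2:1]`, an alkene whose C9 bears the acetoxy group and whose C1 is a bare methylene end. On the right stands `CC(=O)O[C@@H:9]1[CH2:8][N:4](C)[N:6](C(C)=O)[CH2:1]1`, drawn with a five-membered ring and carrying no formal charges. Reading around that ring gives C9, C8, N4, N6 and C1, and C1 is joined back to C9. The acetoxy group stays on C9, flanked in the ring by C8 and C1, the methyl group stays on N4, and the acetyl group stays on N6.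

The step drawn here, read from left to right, is a 1,3-dipolar cycloaddition of an azomethine imine to an alkene. The transition state examined in this case has the exo shape.

The drawn structures leave four matters open. Where along the path does the transition state lie? How high does it stand? At what point of the path is each of C8-C9 and N6-C1 half changed? And how many stages does the path have?

Two conventions govern the discussion of these matters. In what follows, the level is B3LYP-D3(BJ)/def2-SVP in the gas phase and the energies are given in electronic energy, unless something else is named; a barrier is counted from the complex of the two partners. The bond orders are of Wiberg's kind, in the IAO basis.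

The atoms to watch along the path are the pairs C8 with C9 and N6 with C1. 3% into the stretch of the path in which the bonds change, the electronic energy at B3LYP-D3(BJ)/def2-SVP in the gas phase stands at 3.1 kcal/mol above the complex of the two partners; C8-C9 is 2.82 Å long (bond order 0.05), N6-C1 is 2.65 Å long (0.06).

The next place to inspect is the saddle point, and the calculation locates it precisely. The transition state lies at 48% of the stretch of the path in which the bonds change. For the same two pairs of atoms in that region, 48% into the stretch of the path in which the bonds change, the electronic energy at B3LYP-D3(BJ)/def2-SVP in the gas phase stands at 9.6 kcal/mol above the complex of the two partners; C8-C9 is 2.23 Å long (bond order 0.34), N6-C1 is 2.22 Å long (0.31). Judged by how far the bond changes have come, the transition state is early.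

The height of this saddle point is the next matter. The calculation finds a 9.6 kcal/mol barrier in electronic energy above the complex of the two partners at B3LYP-D3(BJ)/def2-SVP in the gas phase. Beside it stands a 13.8 kcal/mol barrier in electronic energy above the complex of the two partners at ωB97M-V/def2-TZVP//B3LYP-D3(BJ)/def2-SVP in the gas phase.

And where is each new bond half changed? C8-C9 is half changed at 57% of the stretch of the path in which the bonds change, and N6-C1 is half changed at 61% of that stretch.

How many stages does the path have? The path has a single stage.

One further point of the path, beyond the saddle point, remains to be inspected, with the same two pairs of atoms in view. 97% into the stretch of the path in which the bonds change, the electronic energy at B3LYP-D3(BJ)/def2-SVP in the gas phase stands at 26.1 kcal/mol below the complex of the two partners; C8-C9 is 1.60 Å long (bond order 0.93), N6-C1 is 1.66 Å long (0.88). At 97% of that stretch the path is not yet at its end: the energy there lies 13.6 kcal/mol above the minimum at the product end of the path. The step has a reaction energy of -39.7 kcal/mol in electronic energy between the minima at the two ends of the path at B3LYP-D3(BJ)/def2-SVP in the gas phase.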